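`CC1(C)[CH:3]=[CH:7][C:1](C)=[CH:4]1`

The drawing places two methyl groups on the ring carbon that links C3 and C4, a third methyl group on C1, and one hydrogen each on C3, C4 and C7: `CC1(C)[CH:3]=[CH:7][C:1](C)=[CH:4]1>>CC1(C)[CH:3]2[CH:7]=[C:1](C)[CH:4]12`. A carbon-carbon bond forms, a carbon-carbon single bond becomes a double bond and two carbon-carbon double bonds become single bonds: this pattern the step shares with the other members of its class, steps that start from one molecule, all from a public data set, all recomputed alike. The class takes in which changing bonds share an atom and leaves out all else in a structure; in size the members go up to 10 non-hydrogen atoms. The reactant is a cyclopentadiene, a five-membered carbon ring with double bonds between C3 and C7 and between C1 and C4, a single bond between C7 and C1, and the dimethyl-bearing carbon as its one saturated ring member. C3 and C4 flank that saturated carbon and are the two termini of the diene. The methyl-bearing C1 is bonded directly to C4, and C7 is bonded directly to C3. The step closes C4-C3 across the ring. C1-C4 drops to a single bond, C3-C7 drops to a single bond, and C1-C7 rises to a double bond. New in the product are a three-membered ring, made of C3, C4 and the dimethyl-bearing carbon, and a four-membered ring, made of C3, C7, C1 and C4, the two sharing the new bond; C3 and C4 are now saturated, each bearing one hydrogen and three carbons. Both barriers are electronic energies in the gas phase, counted from the minimum at the reactant end of the path, on geometries from B3LYP-D3(BJ)/def2-SVP. At B3LYP-D3(BJ)/def2-SVP this step's barrier is 88.9 kcal/mol, at ωB97M-V/def2-TZVP 87.2 kcal/mol: a move by -1.7 kcal/mol. Among the 388 steps of its class computed alike the median move is +1.2 kcal/mol; between -0.1 kcal/mol and +2.5 kcal/mol lie eight of ten: this step lies under the lower end of that span. The class moves by +1.2 kcal/mol in the median, by less than its allowance; on a single step the median may help or not; the barrier at ωB97M-V/def2-TZVP of a next step computed alike is estimated by its barrier at B3LYP-D3(BJ)/def2-SVP with the class's median added, give or take 1.3 kcal/mol: eight of ten or more of the counted steps lay inside. Taken as it is, this step's barrier at B3LYP-D3(BJ)/def2-SVP misses the one at ωB97M-V/def2-TZVP by 1.7 kcal/mol; the class's median added gives a sum of 90.1 kcal/mol, 2.9 kcal/mol away: outside the allowance; for this one step adding the median widens the miss. This step belongs to the 388 steps counted.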